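In the reaction `COC(OC)[C@@:8]1([Se@@:2](C)=[O:7])CC[CH2:5]1>>COC(OC)[C:8]1=[CH:5]CC1.C[Se:2][OH:7]`, the ring carbon C8 bears the selenium atom Se2 and a dimethoxymethyl group, and its ring neighbour C5 is a methylene carbon that carries H5. The step drawn here, read from left to right, is a selenoxide syn elimination. The reactant is a cyclobutane with both of these substituents on one ring carbon. Se2 carries a methyl group and the oxygen atom O7, and the selenium-oxygen bond is drawn double, which makes the reactant a methyl selenoxide. Two molecules stand on the product side. One is `COC(OC)[C:8]1=[CH:5]CC1`, a cyclobutene with the dimethoxymethyl group on the alkene carbon C8; C5 is the other alkene carbon and now has one hydrogen. The other is `C[Se:2][OH:7]`, a selenenic acid in which Se2 bears the methyl group and a hydroxyl group made up of O7 and the former H5, with the selenium-oxygen bond drawn single. Two bonds break: H5-C5 and C8-Se2. One bond forms: H5-O7, as H5 passes from C5 to O7. C5-C8 rises to a double bond. All energies are electronic energies in the gas phase; each reaction energy is taken between the separate, relaxed molecules of the two sides; only the level of the energy changes: the geometries are those of B3LYP-D3(BJ)/def2-SVP. From B3LYP/def2-SVP to B3LYP-D3(BJ)/def2-SVP this step's reaction energy goes from -3.7 kcal/mol to 6.4 kcal/mol: a shift of +10.1 kcal/mol; so the reaction energy changes sign with the level. Over 99 counted steps of this class, the median shift is +8.2 kcal/mol, with eight of ten between +6.4 kcal/mol and +11.7 kcal/mol; this step is among those counted and lies inside that span. Given a further step of the class, its reaction energy at B3LYP/def2-SVP plus 8.2 kcal/mol stands for the one at B3LYP-D3(BJ)/def2-SVP, with a margin of 3.5 kcal/mol (how far the span above reaches from its median); it is the shift's spread that the margin measures: how near either level comes to the true value is another matter. For this step the rule yields -3.7 kcal/mol plus 8.2 kcal/mol, that is 4.5 kcal/mol, against 6.4 kcal/mol at B3LYP-D3(BJ)/def2-SVP, 1.9 kcal/mol away, inside the margin.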